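`CC(C)[C:9]#[N+:4][O-:3].COC[CH:7]=[CH2:2]`

What does exchanging the isopropyl group on C9 for a trifluoromethyl group do to the barrier and the transition state of this nitrile oxide cycloaddition?

Both reactions share the partner `[CH2:2]=[CH:7]COC`, with its terminal methylene carbon C2 and its inner alkene carbon C7, and both share the reacting chain C9, N4, O3 of the nitrile oxide. In both, C9-C2 forms and O3-C7 forms in the same step, C9-N4 drops from a triple to a double bond, and C2-C7 drops to a single bond. The reacting atoms make a ring of five atoms at the transition state. Each product is a ring of five atoms, O3, N4, C9, C2 and C7, with the methoxymethyl group on C7.

One thing differs: the group on C9, in `CC(C)[C:9]#[N+:4][O-:3]` and in `[O-:3][N+:4]#[C:9]C(F)(F)F`. The group sits directly on C9, an atom that gains a bond. O3, the atom at the other new bond, lies two bonds away across N4. How high is the barrier in each member? Does the exchange show at the new bond on C9, or at the new bond on O3, further off? Where does each reaction end?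

Turning to the energies, the level is ωB97M-V/def2-TZVP//B3LYP-D3(BJ)/def2-SVP in the gas phase and the energies are given in electronic energy, unless something else is named; a barrier is counted from the separated molecules. For the exchange of groups, from the isopropyl member to the trifluoromethyl member the barrier in electronic energy above the separated molecules at ωB97M-V/def2-TZVP//B3LYP-D3(BJ)/def2-SVP in the gas phase goes down by 2.0 kcal/mol, from 12.7 kcal/mol to 10.7 kcal/mol.

Now the transition states, one bond at a time. The bond orders are of Wiberg's kind, in the IAO basis, at B3LYP-D3(BJ)/def2-SVP. As for the position on the path, the transition state is early in both members. The bond to ask about next is C9-C2, which forms at the carbon bearing the varied group, and beside it O3-C7. The isopropyl member has C9-C2 at 2.20 Å and O3-C7 at 2.35 Å at the transition state of the isopropyl member. The trifluoromethyl member has C9-C2 at 2.22 Å and O3-C7 at 2.48 Å at the transition state of the trifluoromethyl member. Set side by side, the two members are about the same in the C9-C2 distance, the share of its change in bond order that C9-C2 has made and the share of its change in bond order that O3-C7 has made, all at the transition state. At the oxygen end of the forming ring, O3-C7 at the transition state of the isopropyl member, 2.35 Å, is shorter than that bond at the transition state of the trifluoromethyl member, 2.48 Å.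

Where does each reaction end? Both run to the ring of five atoms, and the reaction energy in electronic energy between the separate, relaxed molecules of the two sides at ωB97M-V/def2-TZVP//B3LYP-D3(BJ)/def2-SVP in the gas phase for the trifluoromethyl member, -58.0 kcal/mol, is lower than that for the isopropyl member, -51.7 kcal/mol. One further comparison of barriers stands beside these: the barrier in electronic energy above the separated molecules at B3LYP-D3(BJ)/def2-SVP in the gas phase for the trifluoromethyl member, 6.2 kcal/mol, is lower than that for the isopropyl member, 8.1 kcal/mol.

Does the O3-C7 distance at the transition state go along with the barrier here?

In this pair the lower barrier in electronic energy above the separated molecules at ωB97M-V/def2-TZVP//B3LYP-D3(BJ)/def2-SVP in the gas phase goes with the longer O3-C7 distance at the transition state.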